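`C[N:4]=[O:1].N[NH:5]O`

Two bonds have to be made and one broken in this addition: N4-N5 forms, O1-H5 forms, and N5-H5 breaks. The partners are `C[N:4]=[O:1]` and `N[NH:5]O`, and the product is `C[N:4]([OH:1])[N:5](N)O`. In the nitroso compound N4 carries a methyl group and is doubly bonded to O1. In the second molecule N5 carries an amino group, a hydroxyl group and the hydrogen H5. As drawn, N4-O1 drops to a single bond in the product, where O1 holds the former H5 and N4 is joined to N5. The hydrogen therefore travels from N5 to O1 while the two nitrogen atoms become linked. At the saddle point the reacting atoms N4, O1, H5 and N5 form a ring of four atoms.

The structures say which bonds change; they do not say what the passage through this ring costs. How high is the barrier, and how much does that number move when the same stationary points are evaluated by other methods? A convention is needed to begin with: the level is B3LYP-D3(BJ)/def2-SVP in the gas phase and the energies are given in electronic energy, unless something else is named; a barrier is counted from the separated molecules. The saddle point and the minima on both sides were optimised there, and every other method enters as a single point on those geometries.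

For the geometry's own method the calculation gives a barrier of 29.6 kcal/mol in electronic energy above the separated molecules at B3LYP-D3(BJ)/def2-SVP in the gas phase. The same functional with the same basis set, taken without the correction term, is the closest relative by name, and the calculation gives a barrier of 33.8 kcal/mol in electronic energy above the separated molecules at B3LYP/def2-SVP//B3LYP-D3(BJ)/def2-SVP in the gas phase. Against the reference, going from B3LYP-D3(BJ)/def2-SVP to B3LYP/def2-SVP//B3LYP-D3(BJ)/def2-SVP, in electronic energy in the gas phase, raises the barrier, counted from the separated molecules, by 4.2 kcal/mol.

The two remaining methods change both functional and basis set. For one of them the calculation gives a barrier of 31.1 kcal/mol in electronic energy above the separated molecules at M06-2X/def2-TZVP//B3LYP-D3(BJ)/def2-SVP in the gas phase. In terms of the shift, going from B3LYP-D3(BJ)/def2-SVP to M06-2X/def2-TZVP//B3LYP-D3(BJ)/def2-SVP, in electronic energy in the gas phase, raises the barrier, counted from the separated molecules, by 1.4 kcal/mol. For the other the calculation gives a barrier of 31.7 kcal/mol in electronic energy above the separated molecules at ωB97M-V/def2-TZVP//B3LYP-D3(BJ)/def2-SVP in the gas phase. What these results show is limited to four methods and this one saddle point. For the final comparison with the reference, going from B3LYP-D3(BJ)/def2-SVP to ωB97M-V/def2-TZVP//B3LYP-D3(BJ)/def2-SVP, in electronic energy in the gas phase, raises the barrier, counted from the separated molecules, by 2.1 kcal/mol.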